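Start with what sits on the reacting carbons. The diene `[CH2:2]=[CH:4]/[CH:6]=[CH:7]/COC` runs from C7 through C6 and C4 to C2; C7 carries a methoxymethyl group, and C2 is a plain methylene end. In the partner `[CH2:1]=[C:3](Br)C=O`, C3 bears both the bromine and the aldehyde group, while C1 is a bare methylene. Two bonds form, C2-C3 and C7-C1, and a six-membered ring closes to give `COC[C@@H]1C=CC[C@](Br)(C=O)C1`.

The forecaster reasoned that bromine and the aldehyde group on one carbon would make the alkene electron poor. It reasoned that the methoxymethyl group would act as a weak donor on the diene. The barrier was therefore expected to lie below that of the unsubstituted parent pair. The forecaster judged that joining the unsubstituted diene end to the substituted carbon C3 should cost a small penalty. The forecaster argued that trading two pi bonds for two sigma bonds should release a good deal of energy, though it thought the new quaternary carbon would take some of that back.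

Before any energy, the convention: what follows is electronic energy at ωB97M-V/def2-TZVP on geometries from B3LYP-D3(BJ)/def2-SVP in the gas phase wherever nothing else is named, with each barrier counted from the separated molecules. For this saddle point the calculation finds a barrier in electronic energy above the separated molecules at ωB97M-V/def2-TZVP//B3LYP-D3(BJ)/def2-SVP in the gas phase that comes to 14.7 kcal/mol. The blind forecast of 16.5 kcal/mol for the barrier in electronic energy above the separated molecules at ωB97M-V/def2-TZVP//B3LYP-D3(BJ)/def2-SVP in the gas phase was 1.8 kcal/mol too high, which counts as a hit. Across the whole step comes a -49.2 kcal/mol reaction energy in electronic energy between the separate, relaxed molecules of the two sides at ωB97M-V/def2-TZVP//B3LYP-D3(BJ)/def2-SVP in the gas phase. On that energy balance, the blind forecast of -36.0 kcal/mol for the reaction energy in electronic energy between the separate, relaxed molecules of the two sides at ωB97M-V/def2-TZVP//B3LYP-D3(BJ)/def2-SVP in the gas phase was 13.2 kcal/mol too high.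

That is one way to quote the climb. As to the kind of energy, going from electronic energy to electronic energy with zero-point energy at B3LYP-D3(BJ)/def2-SVP in the gas phase raises the barrier, counted from the separated molecules, by 1.8 kcal/mol. With thermal terms, going from electronic energy to enthalpy at B3LYP-D3(BJ)/def2-SVP in the gas phase raises the barrier, counted from the separated molecules, by 1.1 kcal/mol. The free energy of activation is the free energy of the transition state minus that of the starting point, with enthalpy and entropy both counted at a chosen temperature and standard state. With that step taken, going from electronic energy to free energy (harmonic, 1 atm) at B3LYP-D3(BJ)/def2-SVP in the gas phase raises the barrier, counted from the separated molecules, by 15.1 kcal/mol. Treating the low modes separately and changing the standard state, the same saddle point has a barrier in free energy (low modes after Grimme, 1 M) above the separated molecules at ωB97M-V/def2-TZVP//B3LYP-D3(BJ)/def2-SVP in the gas phase that comes to 28.7 kcal/mol.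

The other choice is the starting point of the count. The two partners can meet in a complex, and from there one obtains a barrier in electronic energy above the complex of the two partners at ωB97M-V/def2-TZVP//B3LYP-D3(BJ)/def2-SVP in the gas phase that comes to 17.1 kcal/mol.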